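We put the first reaction on the board, `C[CH:3]=O.C[C@H:9]1O[CH2:6]1>>C[C:3](=O)[C@@H:9](C)O[CH3:6]`, and beside it the second reaction, `N[C:8](=O)[OH:2].NC(=O)/[N:5]=[N:10]/O>>NC(=O)[N:5]([N:10](O)[C:8](N)=O)[OH:2]`, and we begin with the bonds. Take the aldehyde and the epoxide: C6-H3 forms and C9-C3 forms, while C3-H3 breaks and C9-C6 breaks. Then the acid and the diazene: N10-C8 forms and N5-O2 forms, C8-O2 breaks, and N10-N5 drops to a single bond. We keep a count at the side of the board. Two bonds form and two break in the first reaction. In the second reaction two bonds form, one breaks, and one drops from a double to a single bond.

Now we read the molecules, starting with the aldehyde. It is acetaldehyde, and C3 is its carbonyl carbon, bearing a methyl group, a doubly bonded oxygen and the hydrogen H3. The epoxide is propylene oxide, a ring of three atoms made up of C9, C6 and an oxygen. C9 bears a methyl group and a hydrogen, and C6 is the methylene end of the ring.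

Let us walk the atoms through. H3 leaves C3 and ends on C6. C3 takes up C9 in its place, and that is the new bond C9-C3. C9-C6 breaks, and the ring is open. The ring oxygen stays bonded to C9 and to C6, and the three ring atoms now make a chain with the oxygen in the middle. C6 ends with three hydrogens on it, a methyl group on oxygen, and we can call that a methoxy group. C3 is now a ketone carbon between two carbons. At the end we have a ketone and an ether where we had an aldehyde and an epoxide, and C9 bears the methoxy group, its methyl group and the acetyl group. At the transition state the reacting atoms C3, H3, C6 and C9 form a ring of four atoms.

We turn to the acid. It is carbamic acid: C8 bears an amino group, a doubly bonded oxygen and the hydroxy oxygen O2. Its partner is a diazene, with N5 and N10 joined by a double bond. N5 bears a carbamoyl group and N10 bears a hydroxy group.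

Walking these atoms through, O2 leaves C8 and ends on N5, and it takes its hydrogen along. C8 ends on N10, and it brings its amino group and its carbonyl oxygen with it. At the transition state the reacting atoms C8, O2, N5 and N10 form a ring of four atoms. Read without labels, the two ends of the product are the same: each nitrogen bears a hydroxy group and a carbamoyl group, and a single bond joins the two nitrogens.

Side by side, the drawings share a motif. In each one an atom passes from one partner to the other: a hydrogen in the first reaction, an oxygen in the second reaction. They part in plenty of other ways. The first reaction holds carbon, hydrogen and oxygen alone and opens a drawn ring, while the second reaction carries nitrogen throughout and has no ring in any drawn molecule. The hydrogen on O2 stays on O2 from start to end, and the hydrogen on the oxygen of N10 stays put too.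

Reading each drawing for the bonds to hydrogen that change, we note that in the first reaction a hydrogen is among the atoms whose bonds form or break, in the second reaction none is; both start from two molecules and end as one; the two are paired because their electronic barriers lie within 5.0 kcal/mol, their heavy atoms within three, they share no molecule and are not of one class. On the board each carbonyl oxygen stays on its own carbon from start to end.

The level is ωB97M-V/def2-TZVP on geometries from B3LYP-D3(BJ)/def2-SVP in the gas phase throughout; each barrier is counted from the separated molecules. A frequency calculation at B3LYP-D3(BJ)/def2-SVP gives the zero-point and thermal terms; the temperature is 298.15 K. For the first reaction, in kcal/mol: 86.4 in electronic energy, 85.8 with zero-point energy, 85.2 as an enthalpy, 97.6 as a free energy (harmonic, 1 atm), 96.0 as a free energy (low modes after Grimme, 1 M). For the second reaction, in kcal/mol: 85.8 in electronic energy, 85.3 with zero-point energy, 84.5 as an enthalpy, 98.9 as a free energy (harmonic, 1 atm), 97.0 as a free energy (low modes after Grimme, 1 M). At 298.15 K a move of the standard state from 1 atm to 1 M takes 1.9 kcal/mol (RT ln 24.46) off both free-energy barriers: two molecules become one saddle point in each reaction. The low modes' treatment after Grimme moves the first reaction's barrier by about +0.2 and the second's by about 0.0 kcal/mol in the last step, apart from the standard state. The two barriers lie within 1.0 kcal/mol of each other at both ends of the series, in electronic energy and in free energy (low modes after Grimme, 1 M). Zero-point energy changes the first reaction's barrier less the second's by -0.1, the step to enthalpy by +0.2, the step to free energy by -2.0 and the last step by +0.3 kcal/mol: -1.6 kcal/mol in all, from +0.6 kcal/mol in electronic energy to -1.0 kcal/mol in free energy (low modes after Grimme, 1 M); a plus raises the first reaction's barrier against the second's. No other step moves the gap as far as the step to free energy does; among pairs of this kind (a hydrogen at the changing bonds in one reaction alone; both from two molecules to one) chosen as this one is, computed alike, in which one step leads at all, it is that step in 42 of every 100. From enthalpy to free energy (harmonic, 1 atm) the second reaction's barrier shifts by +14.4 and the first reaction's by +12.4 kcal/mol; 2.0 kcal/mol lies between the two steps, and the higher one is the second reaction's. Of the first reaction's step of +12.4 kcal/mol from enthalpy to free energy (harmonic, 1 atm), translation gives +10.6, rotation +5.2, the vibrations -3.4 kcal/mol. The second reaction's step from enthalpy to free energy (harmonic, 1 atm), +14.4 kcal/mol, by its parts: +10.9 from translation, +6.2 from rotation, -2.7 kcal/mol from vibrations. The gap between the two steps comes from the motion of whole molecules (translation and rotation), 1.3 kcal/mol, and, the same way, from the vibrations, 0.7 kcal/mol; the larger of the two differences comes from the motion of whole molecules in 82 of 100 pairs of this kind in which this step leads. In 67 of 100 pairs of this kind the zero-point step is the lower where a hydrogen is among the atoms whose bonds form or break; in this pair the two zero-point steps are about the same; here every pair of the kind is counted, whichever step leads, and only the two zero-point steps are compared.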